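Which bonds have to be made and broken in `CC(=O)c1ccc([C:8]#[N+:1][CH-:9]/[CH:3]=[N:6]/C)cc1>>CC(=O)c1ccc(-[c:8]2[n:6](C)[cH:3][cH:9][n:1]2)cc1`?

As drawn, from left to right, this step is a ring closure of a C-imidoyl nitrile ylide to an imidazole. The one bond to be made is C8-N6, and the drawing shows none that breaks outright. In the reactant, C8 and N6 are the two ends of an open chain, in the sequence C8, N1, C9, C3, N6. C8 carries the benzene ring, whose acetyl group stands para to it, and is joined to N1 by a triple bond. N1 bears the formal positive charge. C9, a carbon with one hydrogen, bears the formal negative charge. C3 also has one hydrogen and is joined by a double bond to N6, which carries the methyl group. As C8-N6 closes, a five-membered ring forms from the five atoms of the chain. In that ring, C3-N6 drops to a single bond and C9-C3 rises to a double bond. C8-N1 is drawn triple in the reactant and double in a Kekulé form of the product. C8 then has three neighbours: N1, N6 and the benzene ring. N6 has three too: C3, C8 and the methyl carbon. The product is a neutral imidazole, with N1 and N6 on either side of C8.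

The structures are the gas-phase ones throughout, and a solvent model is laid on them in single-point calculations; each barrier stands above the reactant at its lowest located minimum; the level is B3LYP-D3(BJ)/def2-SVP throughout, and the kind of energy is electronic. This step's barrier is 1.4 kcal/mol in the gas phase and 2.0 kcal/mol in a conductor-like polarizable continuum model of toluene: a change of +0.6 kcal/mol. Looking at all 77 counted steps of this class, the same change of medium shifts the barrier by +0.5 kcal/mol in the median, and by +0.2 kcal/mol to +0.7 kcal/mol in eight of ten; this step, itself counted, lies within that span. Where a further step of this class comes in, the estimate of the barrier in the conductor-like model of toluene is the value in the gas phase plus 0.5 kcal/mol; the margin that goes with the estimate is 0.3 kcal/mol, the span's greatest distance from the median; the margin is on the shift alone, not on how true the continuum model is; at 0.3 kcal/mol the margin is over half of the median's 0.5 kcal/mol: the rule says which way the barrier shifts rather than how far. Worked through for this step, 1.4 kcal/mol plus 0.5 kcal/mol equals 1.9 kcal/mol, and the calculation in the conductor-like model of toluene has 2.0 kcal/mol, so that 0.1 kcal/mol lies between the two, inside the margin; without the 0.5 kcal/mol of the rule the gap is 0.6 kcal/mol.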